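`COC(=O)[C:6]1=[C:4](COC(C)=O)[O:1][C:3](=[O:8])[C:5]1=[O:7]`

Start with the bonds, and you will see that as drawn this step makes no new bond between separate atoms and has to break two, O1-C3 and C3-C5: `COC(=O)[C:6]1=[C:4](COC(C)=O)[O:1][C:3](=[O:8])[C:5]1=[O:7]>>COC(=O)[C:6]([C:4](COC(C)=O)=[O:1])=[C:5]=[O:7].[C-:3]#[O+:8]`.

As drawn, from left to right, this step is a loss of carbon monoxide from a furan-2,3-dione to an alpha-oxoketene.

What do you see in the reactant? A five-membered ring of O1, C3, C5, C6 and C4. C3 carries O8 and C5 carries O7, each as a carbonyl oxygen. C4 bears the acetoxymethyl group and C6 bears the methyl ester group.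

What leaves? C3, the atom between the two breaking bonds, departs with O8 as carbon monoxide, `[C-]#[O+]`, and C3-O8 rises to a triple bond. And what stays behind? An open chain, `COC(=O)[C:6](=[C:5]=[O:7])[C:4](=[O:1])COC(C)=O`. In it O1-C4 rises to a double bond, C6-C4 drops to a single bond, and C5-C6 rises to a double bond, so C5 ends up doubly bonded to both C6 and O7.

Now you need an energy, and for that you need to know where the structures come from. The saddle point and the minima on both sides were optimised at B3LYP-D3(BJ)/def2-SVP, and every other level here is a single point on those structures. The level is B3LYP-D3(BJ)/def2-SVP in the gas phase and the energies are given in electronic energy, unless something else is named; a barrier is counted from the reactant at its lowest located minimum.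

How high is the saddle point above the reactant? And how far does that figure differ from level to level? Take the shifts to begin with. Consider the change of basis set: in electronic energy in the gas phase, the change from B3LYP-D3(BJ)/def2-SVP to B3LYP-D3(BJ)/6-31G(d)//B3LYP-D3(BJ)/def2-SVP lowers the barrier, counted from the reactant at its lowest located minimum, by 1.1 kcal/mol. The other level keeps the basis set of the optimisation and has another functional: in electronic energy in the gas phase, the change from B3LYP-D3(BJ)/def2-SVP to PBE0-D3(BJ)/def2-SVP//B3LYP-D3(BJ)/def2-SVP raises the barrier, counted from the reactant at its lowest located minimum, by 6.5 kcal/mol.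

Now the barriers themselves. Keeping the structures of the saddle point and of the minima on both sides as B3LYP-D3(BJ)/def2-SVP gave them, the barrier in electronic energy above the reactant at its lowest located minimum in the gas phase is 25.1 kcal/mol at B3LYP-D3(BJ)/def2-SVP, 24.0 kcal/mol at B3LYP-D3(BJ)/6-31G(d) and 31.6 kcal/mol at PBE0-D3(BJ)/def2-SVP.

What about the two sides of the reaction, taken as separate molecules? The calculation arrives at a reaction energy of 17.1 kcal/mol in electronic energy between the separate, relaxed molecules of the two sides at B3LYP-D3(BJ)/def2-SVP in the gas phase. Next comes a reaction energy of 17.3 kcal/mol in electronic energy between the separate, relaxed molecules of the two sides at B3LYP-D3(BJ)/6-31G(d)//B3LYP-D3(BJ)/def2-SVP in the gas phase. The third entry is a reaction energy of 25.0 kcal/mol in electronic energy between the separate, relaxed molecules of the two sides at PBE0-D3(BJ)/def2-SVP//B3LYP-D3(BJ)/def2-SVP in the gas phase. Outside that comparison, for steps of this kind the more reliable ωB97M-V/def2-TZVP puts the reaction energy about 8 kcal/mol lower than B3LYP-D3(BJ)/def2-SVP does, which would make it about +9 kcal/mol for this step. ωB97M-V/def2-TZVP also gives this step a barrier of 25.0 kcal/mol.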